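`C[CH:5]=[CH2:6].COc1ccc([C:1](=[O:9])[O:8][OH:3])cc1>>C[C@H:5]1[CH2:6][O:3]1.COc1ccc([C:1]([OH:9])=[O:8])cc1`

`[CH2:6]=[CH2:5].COc1ccc([C:1](=[O:9])[O:8][OH:3])cc1>>[CH2:6]1[CH2:5][O:3]1.COc1ccc([C:1]([OH:9])=[O:8])cc1`

The pair shown is made of two reactions of a single class: from left to right as drawn, an epoxidation of an alkene by a peracid (the Prilezhaev reaction) each time.

The peracid is common to the methyl member and the hydrogen member: on the left-hand side of each reaction, its C1 carries O9 as a carbonyl oxygen and is bonded through O8 to O3, which bears H3. Beside it stands an alkene with the double bond C6-C5: propene in the methyl member, ethene in the hydrogen member. The right-hand side of each reaction holds an epoxide and a carboxylic acid. The epoxide is a three-membered ring of two carbons and one oxygen. Its ring oxygen is O3, and the new bonds C6-O3 and C5-O3 tie that atom to both alkene carbons, while C6-C5 drops to a single bond. The bonds O3-O8 and O3-H3 are gone. H3-O9 is a new bond, C1-O9 drops to a single bond and O8-C1 rises to a double bond, so the acid has O9 as its hydroxyl oxygen and O8 as its carbonyl oxygen. The one group that is changed is the group on C5: methyl in the methyl member, hydrogen in the hydrogen member. The carbon of that methyl group takes part in none of the bonds that form or break. On both sides of the reaction the group sits directly on an atom whose bonds change: on the alkene carbon C5 on the left-hand side, and on the ring carbon C5 on the right-hand side.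

The structures of reactants and products were optimised once, at B3LYP-D3(BJ)/def2-SVP, and both levels use them; reaction energies are ranked with their signs, the more negative being the lower, and not ranked at 1.0 kcal/mol or less apart; gas phase and electronic energy are common to the four reaction energies; both reaction energies are defined alike: the difference between the separate, relaxed molecules of the two sides, with the left-hand side subtracted. Taken at B3LYP/def2-SVP, the reaction energy is -48.5 kcal/mol in the methyl member's case and -46.9 kcal/mol in the hydrogen member's: a difference of 1.6 kcal/mol, and the methyl member lies lower. The reaction energies at B3LYP-D3(BJ)/def2-SVP are -48.3 kcal/mol (the methyl member) and -46.5 kcal/mol (the hydrogen member): the methyl member is lower in reaction energy by 1.8 kcal/mol. The hydrogen member's reaction energy less the methyl member's equals the energy of an exchange on paper, in which the hydrogen member's reaction runs forwards and the methyl member's backwards. The methyl member's reaction energy shifts by +0.2 kcal/mol between B3LYP/def2-SVP and B3LYP-D3(BJ)/def2-SVP; the hydrogen member's shifts by +0.4 kcal/mol; the difference reads +1.6 kcal/mol at B3LYP/def2-SVP and +1.8 kcal/mol at B3LYP-D3(BJ)/def2-SVP and so changes by 0.2 kcal/mol. The count for this class covers 570 pairs built from 412 reactions: by size, reaction energies shift by 0.1 kcal/mol in the median and differences change by 0.1 kcal/mol; eight in ten differences change by no more than 0.2 kcal/mol; a lower member is named at B3LYP/def2-SVP in 315 pairs; at B3LYP-D3(BJ)/def2-SVP that member stays lower in 309, gives way in none, and the call is too close in 6; this pair is part of that count. If a further pair from the class is to be judged, estimate the difference at B3LYP-D3(BJ)/def2-SVP by the one at B3LYP/def2-SVP; eight times out of ten the two lie within 0.2 kcal/mol; of the 315 ranked pairs the ranking survives in 309; single reaction energies are shifted no more than differences in this class: 0.1 kcal/mol against 0.1 kcal/mol in the median; the accuracy of either level is not what these counts test. For this pair the rule is off by 0.2 kcal/mol, a miss within the 0.2 kcal/mol that covers eight pairs in ten; and the methyl member keeps the lower reaction energy from B3LYP/def2-SVP to B3LYP-D3(BJ)/def2-SVP.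

How often such an estimate holds was counted on some computed cases of the class; for further cases it may hold less often.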